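Both members share one skeleton, drawn for the hydrogen member as `C=[CH:9][CH2:5]/[C:6](O)=[N:8]/N` and for the methyl member as `C=[C:9](C)[CH2:5]/[C:6](O)=[N:8]/N`. C9 is the inner carbon of a terminal alkene and is bonded to the methylene carbon C5. C5 is bonded to C6, which bears a hydroxyl group and a double bond to N8, and N8 bears an amino group. In the products, `C=[CH:9][N:8](N)[C:6](O)=[CH2:5]` and `C=[C:9](C)[N:8](N)[C:6](O)=[CH2:5]`, the alkenyl group sits on nitrogen. Between reactant and product C9-N8 forms and C5-C9 breaks, while C5-C6 rises to a double bond and C6-N8 drops to a single bond. At the transition state the reacting atoms C5, C6, N8 and C9 form a ring of four atoms. The one change between the two members is the group on C9, a hydrogen or a methyl group. It therefore sits directly on the atom that gives up one bond and takes up another.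

From the structures alone, the forecaster pictured C9 at the saddle point as partly bonded to both C5 and N8, and it reasoned that this carbon would be short of electrons there. The forecaster argued that a methyl group would feed electron density to such a carbon, and that it would do little for the same carbon in the reactant. It also thought that the methyl group would weaken the bond to C5. The forecaster judged that any contact of the methyl group with the hydroxyl and amino groups could be turned aside. The methyl member was thus expected to have the lower barrier, by a margin that the forecaster put into a number.

A word on conventions comes before the energies: energies are given in electronic energy at B3LYP-D3/TZVP in the gas phase, unless something else is named, and a barrier is counted from the reactant as the data set optimised it on its own. The energies are the RGD1 data set's own, at B3LYP-D3/TZVP; the set assigned each saddle point to its reaction with a trained classifier and reports no path followed from any of them at a DFT level; bond orders and charges are ours, at B3LYP-D3(BJ)/def2-SVP on the data set's geometries. On the two barriers side by side: the blind forecast that the methyl member would have the lower barrier does not hold: the barrier in electronic energy at B3LYP-D3/TZVP in the gas phase (above the reactant as the data set optimised it on its own) for the methyl member, 74.5 kcal/mol, is higher than that for the hydrogen member, 72.6 kcal/mol. As for the size of the gap, the blind forecast of 2.0 kcal/mol for the gap by which the methyl member would lie below the other, both barriers taken in electronic energy at B3LYP-D3/TZVP in the gas phase (above the reactant as the data set optimised it on its own), came out 3.9 kcal/mol too large. Stated from one member to the other, the barrier in electronic energy at B3LYP-D3/TZVP in the gas phase (above the reactant as the data set optimised it on its own) of the methyl member lies 1.9 kcal/mol above that of the hydrogen member.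

The transition states come next, and here by bond order is meant the Wiberg bond order in the IAO basis, at B3LYP-D3(BJ)/def2-SVP on the data set's geometries. The methyl group stands on C9, and both bonds of interest involve that atom. In the calculation, at the transition state of the hydrogen member, C9-N8 is further along than C5-C9. Likewise, at the transition state of the methyl member, C5-C9 is less advanced than C9-N8. Regarding its position between the two sides, the transition state is central in both members. Across the pair, the two members are about the same in the C9-N8 distance, the C5-C9 distance, the mean share of their change in bond order that the two forming and breaking bonds have made and the synchronicity, all at the transition state. The product side is where the two members part: the reaction energy in electronic energy at B3LYP-D3/TZVP in the gas phase (between the molecules of the two sides, each as the data set optimised it on its own) for the hydrogen member, 13.7 kcal/mol, is lower than that for the methyl member, 20.0 kcal/mol.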